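`COC(=O)OC[CH:9]=[O+:6][BH3-:5]`

The bond to be made is H5-C9 and the bond to be broken is B5-H5, both in the one reaction `COC(=O)OC[CH:9]=[O+:6][BH3-:5]>>COC(=O)OC[CH2:9][O:6][BH2:5]`. The step drawn here, read from left to right, is a hydride shift from boron to carbon in the Lewis adduct of a borane and a carbonyl compound.

The reactant, `[BH3-:5][O+:6]=[CH:9]COC(=O)OC`, is drawn with two formal charges: a plus on O6 and a minus on B5. B5 carries three hydrogens, H5 among them, and its fourth bond goes to O6. O6 has B5 and C9 as its two neighbours, and the double bond of the drawing joins it to C9. C9 bears one hydrogen of its own and a methylene carbon. That methylene carbon is joined to an oxygen of a methyl carbonate group, so the nearest carbonate oxygen lies two bonds from C9.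

The product, `[BH2:5][O:6][CH2:9]COC(=O)OC`, carries no formal charges. In it C9 bears two hydrogens, the former H5 and the one it already had, beside the methylene carbon, and C9-O6 drops to a single bond. C9 thus goes from three neighbours to four, while B5 goes from four neighbours to three: its two remaining hydrogens and O6. O6 now bridges C9 and B5 through two single bonds. B5-O6 is drawn as a single bond on both sides, so the drawing alone assigns that bond no change. H5 is the one atom that exchanges a neighbour: it starts on B5 and ends on C9.

What the two drawings establish is the pair of end points: the connectivity at each end and the formal charges. They carry no information on the structure between those ends, and that is a matter for the computed path. The methylene carbon, the carbonate group and the methyl group on it appear identically on both sides of the arrow.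

A bond's progress is the share made of its change in Wiberg bond order from end to end of the path; the energies, electronic, in the gas phase, at B3LYP-D3(BJ)/def2-SVP, count from the minimum at the reactant end of the path. 14.6 kcal/mol is the barrier, -40.5 kcal/mol the reaction energy. The saddle point in numbers: H5-C9 2.03 Å (bond order 0.08) and B5-H5 1.25 Å (bond order 0.85). On the mean the two forming and breaking bonds have come 10% of their way at the saddle point; the 180 steps of its class computed alike show a median of 11%, eight of ten between 4% and 14%: this step lies inside that span. Cut in two at their median reaction energy, -37.6 kcal/mol, these steps part so: the more downhill half has its saddle points at a median of 12%, the other half at 9%: 3 points apart, the more downhill half the further along, but step by step the tie is weak (a correlation of -0.23 between reaction energy and progress; short of -0.50): in this class the two halves do not part clearly; this step is of the more downhill half. Three classes, computed alike and ordered by their median reaction energies, each with that median and, behind it, the median of how far the bonds have come at its saddle points: this step's own class, 180 steps: -37.6 kcal/mol, 11%; 53 steps of the kind a 1,3-dipolar cycloaddition of a diazo compound to an imine: -14.6 kcal/mol, 37%; 138 steps of the kind a [1,5]-sigmatropic shift of an acyl group around a cyclopentadiene ring: -1.4 kcal/mol, 50%. In this step's class the bonds have come within 7 points of the class's median in eight of ten or more of the steps: so much to allow for on a next step of the class.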